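Let us start with what the forecaster could see, and what it could not: the structures and the list of bonds that change were in front of it, and no number from the calculation was. We put the same drawing on the board: `C[C@]1([N+](=O)[O-])C[C@@:7]2(C)[N:4]=[CH:3][C@@H:5]1[N:9]=[N:1]2>>C[C@]1([N+](=O)[O-])C[C:7](C)=[N:4][CH:3]=[CH:5]1.[N:9]#[N:1]`.

The step drawn here, read from left to right, is a retro-Diels-Alder loss of dinitrogen from the bicyclic adduct of an azine and an alkene.

We read the left side slowly, before any number enters. It has a six-membered ring, and a bridge of two nitrogens spans that ring. Walking round the ring from C7 we meet N4, then C3, then C5, then a carbon bearing a methyl group and a nitro group, then a methylene group, and back to C7. C7 also carries a methyl group and N1, while C5 carries a hydrogen and N9. The double bonds on this side are N4 to C3 and N9 to N1.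

Now we go across to the right side. C7-N1 and N9-C5 break. N1-N9 becomes the triple bond of dinitrogen. C7-N4 rises to a double bond, C5-C3 rises to a double bond, and C3-N4 drops to a single bond. The carbon with the nitro group and the methylene group stand on no list of changing bonds.

What would somebody make of this from the structures alone? For the barrier, the forecaster reasoned that two strong carbon-nitrogen bonds must break with only partial compensation from the forming pi bonds at the saddle point. It judged the height of the barrier from that cost.

The forecaster judged the two breaking bonds to be unequal. It reasoned that C7 was a quaternary carbon attached to the imine nitrogen N4. It mistakenly pictured the lone pair on N4 flowing into the developing empty orbital at C7 as C7-N1 stretched; the ring holds that lone pair in the plane of the imine, poorly aligned with that orbital. The forecaster thought that C5 would get no such help, with the nitro group on the neighbouring carbon withdrawing electron density. The forecaster expected C7-N1 to be considerably longer than N9-C5 at the saddle point, and it expected N9-C5 to be stretched more modestly. The forecaster concluded that the transition state would be central, with one breaking bond early and the other well along.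

That leaves four items on the board: two lengths, the look of the transition state, and the barrier. We take the two lengths to the calculation now.

The optimised structure has C7-N1 measuring 1.52 Å at the reactant end of the path and N9-C5 measuring 1.51 Å. Next on the board comes C7-N1 measuring 1.80 Å at the transition state. The forecast of 2.10 Å for C7-N1 came out 0.30 Å too long. Beside it we write N9-C5 measuring 1.85 Å. The forecast of 1.80 Å for N9-C5 came out 0.05 Å too short, which counts as a hit. Set side by side, N9-C5 at the transition state, 1.85 Å, is longer than C7-N1, 1.80 Å.

Lengths are one way of looking at these bonds, and we want a second one. Bond orders are Wiberg bond orders in the IAO basis and charges are IAO charges, at B3LYP-D3(BJ)/def2-SVP. How far have the two breaking bonds come? We note C7-N1 with a bond order of 0.57 at the transition state and N9-C5 with a bond order of 0.57. C7-N1 has covered 37% of the way to its product bond order, and N9-C5 has covered 39% of the way to its product bond order. At the transition state, N9-C5 and C7-N1 are about equally far along, and along the path N9-C5 and C7-N1 change together.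

What about the other bonds on our list? Around the ring we write C7-N4 with a bond order of 1.23 at the transition state, C5-C3 with a bond order of 1.23 and C3-N4 with a bond order of 1.61. The bridge has N1-N9 with a bond order of 2.33. On average the two breaking bonds stand at 38% of their change in bond order. The blind forecast that the transition state would be central does not hold: the transition state is early.

One thing remains, the energy of the step. Before we write any of it down, energies are given in electronic energy at ωB97M-V/def2-TZVP//B3LYP-D3(BJ)/def2-SVP in the gas phase, unless something else is named, and a barrier is counted from the minimum at the reactant end of the path. The path has a single stage. For the two ends of the path we write a -38.4 kcal/mol reaction energy in electronic energy between the minima at the two ends of the path at ωB97M-V/def2-TZVP//B3LYP-D3(BJ)/def2-SVP in the gas phase. The final line on the board is a barrier of 10.7 kcal/mol in electronic energy above the minimum at the reactant end of the path at ωB97M-V/def2-TZVP//B3LYP-D3(BJ)/def2-SVP in the gas phase. The blind forecast of 31.0 kcal/mol for the barrier in electronic energy above the minimum at the reactant end of the path at ωB97M-V/def2-TZVP//B3LYP-D3(BJ)/def2-SVP in the gas phase came out 20.3 kcal/mol too high.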